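`N#CC[C:7](CC#N)=[CH:2][CH2:8][N:1]=[N+:3]=[N-:6]`

Bonds to make and break, N6-C7 and N1-C8, read off this reaction: `N#CC[C:7](CC#N)=[CH:2][CH2:8][N:1]=[N+:3]=[N-:6]>>N#CC[C:7](CC#N)([CH:2]=[CH2:8])[N:6]=[N+:3]=[N-:1]`. As drawn, from left to right, this step is a [3,3]-sigmatropic shift of an allylic azide (Winstein rearrangement). The reactant is an open chain with the azide at one end. C8 is a methylene carbon: it carries the azide through N1 and has a single bond to C2. C2 has one hydrogen and a double bond to C7. C7 has no hydrogen and carries two cyanomethyl groups. Azide, for my own reference: a row of three nitrogens, with N1 on carbon, N3 in the centre with the formal plus charge, and N6 at the free end with the formal minus charge. The new N6-C7 bond joins that free end to C7, and C8 gives up N1 when N1-C8 breaks. Across the three carbons, C2-C7 drops to a single bond and C8-C2 rises to a double bond. In the product, C7 is a quaternary carbon bearing the azide through N6 and a vinyl group, C8 is a methylene end, and N1 is the free azide end with the formal minus charge. In this class one molecule passes through the saddle point; its barriers here are measured from the reactant at its lowest located minimum, at B3LYP-D3(BJ)/def2-SVP, gas phase, on that level's own geometries and harmonic frequencies. No vibration is ever at rest; what all of them keep at absolute zero is the zero-point energy, and its change enters the barrier. A correction of -1.4 kcal/mol leads from this step's barrier of 25.0 kcal/mol in electronic energy to 23.6 kcal/mol with zero-point energy. Over 71 counted steps of the class: a median correction of -1.4 kcal/mol, -1.6 kcal/mol to -1.1 kcal/mol for four in five; this step's correction lies inside that range. With only the electronic barrier of a further step in hand: take off 1.4 kcal/mol, keep 0.3 kcal/mol as margin; at least four of five counted steps lay inside. Checked on this step itself: 23.6 kcal/mol from the rule, 23.6 kcal/mol from the calculation, a distance of 0.0 kcal/mol, inside the margin.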